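What has to be known before any number? The ring of atoms in which the bonds change. In the step `O=[N+]([O-])c1cccc([N:7]=[N+:9]=[N-:6])c1.C[Se][CH:4]=[CH2:2]>>C[Se][C@@H:4]1[N:7](c2cccc([N+](=O)[O-])c2)[N:9]=[N:6][CH2:2]1` the saddle point holds a ring of five reacting atoms: N7, N9, N6, C2 and C4. The step drawn here, read from left to right, is a 1,3-dipolar cycloaddition of an azide to an alkene.

What can be read off the drawing? N7 carries the aryl ring with its nitro group. C4 carries the selenium atom with its methyl group, and C2 is the methylene end of the alkene. Two bonds form: N7-C4 forms and N6-C2 forms. C4-C2 drops to a single bond, and N7-N9 drops to a single bond.

That leaves the questions that the drawing cannot answer. How high is the barrier? And does that number belong to the saddle point alone, or also to the level at which the energy is taken?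

A sceptic asks next where the structures come from. The saddle point and the minima on both sides were optimised at B3LYP-D3(BJ)/def2-SVP, and every other level here is a single point on those geometries. The level is B3LYP-D3(BJ)/def2-SVP in the gas phase, the energies are given in electronic energy and a barrier is counted from the separated molecules, unless something else is named.

How far does the barrier differ from one level to another? Start with the level that keeps the basis set and takes another functional. In electronic energy in the gas phase, the change from B3LYP-D3(BJ)/def2-SVP to ωB97X-D/def2-SVP//B3LYP-D3(BJ)/def2-SVP raises the barrier, counted from the separated molecules, by 5.3 kcal/mol. The remaining level has another functional and another basis set as well. In electronic energy in the gas phase, the change from B3LYP-D3(BJ)/def2-SVP to ωB97M-V/def2-TZVP//B3LYP-D3(BJ)/def2-SVP raises the barrier, counted from the separated molecules, by 7.3 kcal/mol.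

A shift alone leaves open where each barrier stands, and so the three values are still needed, in the same order. The step faces a barrier that comes to 11.9 kcal/mol in electronic energy above the separated molecules at B3LYP-D3(BJ)/def2-SVP in the gas phase. Beside it stands a barrier that comes to 17.2 kcal/mol in electronic energy above the separated molecules at ωB97X-D/def2-SVP//B3LYP-D3(BJ)/def2-SVP in the gas phase. The third value is a barrier that comes to 19.2 kcal/mol in electronic energy above the separated molecules at ωB97M-V/def2-TZVP//B3LYP-D3(BJ)/def2-SVP in the gas phase.

One question remains: what separates the two sides of the step, the azide and the alkene on the left and the drawn product on the right? The step comes with a -31.0 kcal/mol reaction energy in electronic energy between the separate, relaxed molecules of the two sides at B3LYP-D3(BJ)/def2-SVP in the gas phase. Beside it stands a -36.5 kcal/mol reaction energy in electronic energy between the separate, relaxed molecules of the two sides at ωB97X-D/def2-SVP//B3LYP-D3(BJ)/def2-SVP in the gas phase. The third value is a -32.5 kcal/mol reaction energy in electronic energy between the separate, relaxed molecules of the two sides at ωB97M-V/def2-TZVP//B3LYP-D3(BJ)/def2-SVP in the gas phase.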